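`c1c(OC)c(c(cc1C1=C(SCC1)c1[c:8]c(c(OC)cc1)OC[CH:5]=[CH2:6])OC)OC`

C6-C8 and C6-C5 are the two bonds to watch in `c1c(OC)c(c(cc1C1=C(SCC1)c1[c:8]c(c(OC)cc1)OC[CH:5]=[CH2:6])OC)OC>>c1c(OC)c(OC)c(OC)cc1C1=C(SCC1)c1ccc(c2OC[CH:5][CH2:6][c:8]12)OC`. C6-C8 forms, C6-C5 turns into a single bond, and nothing is drawn as breaking.

What happens here is a closure of a six-membered ring by an aryl radical at an allyl group.

What sits on and next to the reacting atoms? C8 is drawn as an aromatic carbon with an open valence and no hydrogen. One ring neighbour of C8 carries the oxygen of the allyl group, and the other carries an alkene carbon of the sulfur-containing ring.

How are the two ends of the new bond linked? From C8 the chain runs through that ring neighbour, the oxygen and a methylene group to C5, and C6 is the terminal methylene carbon of the double bond. In the product, C5 bears one hydrogen and the unpaired electron.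

How far apart are C6 and C8 at the transition state, and how much has C6-C5 stretched there? The drawn double bond in the reactant has C6-C5 at 1.32 Å at the reactant end of the path. The calculation returns a C6-C8 distance of 2.32 Å at the saddle, beside C6-C5 at 1.34 Å at the saddle. For comparison, the optimised structure on the other side has C6-C8 measuring 1.51 Å in the path's last minimum, with C6-C5 of length 1.49 Å at the product end of the path.

What is the barrier, and where does the step end? Now to the energies: barriers start from the path's first minimum, as gas-phase electronic energy. A neural network potential named OrbMol v2 supplied energies and coordinates. The calculation gives this ring closure a 7.6 kcal/mol barrier. For the end of the step, the computed value is a reaction energy that comes to -36.0 kcal/mol between the path's two minima. The barrier rests on a single starting conformer. The potential aims to copy ωB97M-V with def2-TZVPD.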